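I start at the reactant end of the path, with the four-membered ring intact. The step as drawn is `CCOC(=O)[C@H:3]1[CH2:1][C:5](c2ccccc2)=[N:6]1>>CCOC(=O)/[CH:3]=[N:6]/[C:5](c1ccccc1)=[CH2:1]`. The step drawn here, read from left to right, is a four-electron ring opening of a 1-azetine.

I read the left side atom by atom. C3 carries the ester group and one hydrogen, and it is a stereocentre. C1 is a methylene carbon, bonded to C3 and to C5. C5 carries the phenyl ring and holds a double bond to N6. N6 has a single bond to C3, and that closes the ring. The ethyl ester carries no labels. Neither does the phenyl ring.

Now the right side. C3 keeps its ester group and its hydrogen, and N6 is doubly bonded to it. C5 keeps the phenyl ring and is doubly bonded to C1, which is now a terminal methylene. The open chain runs C1, C5, N6, C3, with the ester group on C3. The stereocentre at C3 is gone.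

I write the change down bond by bond. C1-C3 breaks. C1-C5 rises to a double bond. N6-C3 rises to a double bond. C5-N6 drops to a single bond.

I have the bonds. Now I want the path, and I fix my terms for it. By bond order is meant the Wiberg bond order in the IAO basis. Barriers are counted from the minimum at the reactant end of the path; unless something else is named they are given in electronic energy, in the gas phase, at B3LYP-D3(BJ)/def2-SVP.

Where does the transition state lie? The transition state lies at 40% of the stretch of the path in which the bonds change. Judged by how far the bond changes have come, the transition state is central.

I take that place and look at C1-C3 there. At 40% of the stretch of the path in which the bonds change the electronic energy at B3LYP-D3(BJ)/def2-SVP in the gas phase is 33.5 kcal/mol above the minimum at the reactant end of the path, with C1-C3 at 2.12 Å (bond order 0.56).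

How high is the barrier? The path has a barrier in electronic energy above the minimum at the reactant end of the path at B3LYP-D3(BJ)/def2-SVP in the gas phase that comes to 33.5 kcal/mol. Beside it stands a barrier in electronic energy above the minimum at the reactant end of the path at ωB97M-V/def2-TZVP//B3LYP-D3(BJ)/def2-SVP in the gas phase that comes to 37.1 kcal/mol.

At what point does C1-C3 reach the middle of its change? C1-C3 reaches half of its change at 42% of the stretch of the path in which the bonds change. The path has a single stage.

Then I look at C1-C3 again. At 76% of the stretch of the path in which the bonds change the electronic energy at B3LYP-D3(BJ)/def2-SVP in the gas phase is 20.9 kcal/mol above the minimum at the reactant end of the path, with C1-C3 at 2.44 Å (bond order 0.16). The point at 76% of that stretch is not the path's end: its energy stands 22.8 kcal/mol above the minimum at the product end of the path. The calculation gives a reaction energy in electronic energy between the minima at the two ends of the path at B3LYP-D3(BJ)/def2-SVP in the gas phase that comes to -1.9 kcal/mol. On the same geometries the more reliable ωB97M-V/def2-TZVP gives this step a reaction energy of +2.6 kcal/mol. In electronic energy the step is therefore uphill, not downhill.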